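The imine `C[C:2](C)=[N:6]C(C)C` carries two methyl groups on C2 and an isopropyl group on N6. The amine borane `[BH3-:5][NH3+:7]` holds three hydrogens on B5 and three on N7. The reaction as drawn runs `[BH3-:5][NH3+:7].CC(C)[N:6]=[C:2](C)C>>[BH2:5][NH2:7].CC(C)[NH:6][CH:2](C)C`. The step drawn here, read from left to right, is a transfer of two hydrogens from an amine borane to an imine. B5-H5 and H7-N7 break, while H5-C2 and H7-N6 form. C2-N6 drops to a single bond.

The forecaster pictured both transfers in a single passage. The hydride-like H5 should go to the electrophilic C2 and the proton-like H7 should go to the basic N6. The forecaster reasoned that the two methyl groups would make C2 less electrophilic. The forecaster also reasoned that the isopropyl group on N6 would hamper the proton's approach. The barrier should then be somewhat higher than for a small imine. For the overall energy, the forecaster judged the change of the carbon-nitrogen double bond into two new single bonds to be strongly downhill. It reasoned that a boron-nitrogen pi interaction would repay the boron-hydrogen and nitrogen-hydrogen bonds lost. The forecaster thought the substitution at C2 would slightly trim the energy released. The whole step should be clearly exothermic.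

Barriers are counted from the separated molecules; unless something else is named they are given in electronic energy, in the gas phase, at ωB97M-V/def2-TZVP//B3LYP-D3(BJ)/def2-SVP. The calculation gives a barrier in electronic energy above the separated molecules at ωB97M-V/def2-TZVP//B3LYP-D3(BJ)/def2-SVP in the gas phase that comes to 11.8 kcal/mol. The blind forecast of 25.0 kcal/mol for the barrier in electronic energy above the separated molecules at ωB97M-V/def2-TZVP//B3LYP-D3(BJ)/def2-SVP in the gas phase came out 13.2 kcal/mol too high.

The same saddle point carries other numbers. With zero-point energy comes a barrier in electronic energy with zero-point energy above the separated molecules at ωB97M-V/def2-TZVP//B3LYP-D3(BJ)/def2-SVP in the gas phase that comes to 10.5 kcal/mol. The enthalpy of activation is the enthalpy difference between the transition state and the starting point, which combines electronic energy, zero-point energy, thermal energy and the pressure-volume term. Enthalpy brings a barrier in enthalpy above the separated molecules at ωB97M-V/def2-TZVP//B3LYP-D3(BJ)/def2-SVP in the gas phase that comes to 9.5 kcal/mol. Free energy brings a barrier in free energy (harmonic, 1 atm) above the separated molecules at ωB97M-V/def2-TZVP//B3LYP-D3(BJ)/def2-SVP in the gas phase that comes to 23.6 kcal/mol. The treatment of low modes after Grimme yields a barrier in free energy (low modes after Grimme, 1 atm) above the separated molecules at ωB97M-V/def2-TZVP//B3LYP-D3(BJ)/def2-SVP in the gas phase that comes to 22.9 kcal/mol. A change of standard state yields a barrier in free energy (harmonic, 1 M) above the separated molecules at ωB97M-V/def2-TZVP//B3LYP-D3(BJ)/def2-SVP in the gas phase that comes to 21.7 kcal/mol and a barrier in free energy (low modes after Grimme, 1 M) above the separated molecules at ωB97M-V/def2-TZVP//B3LYP-D3(BJ)/def2-SVP in the gas phase that comes to 21.0 kcal/mol.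

The count can also start from the complex of the two partners, the minimum at the reactant end of the path. From there the computed path shows a barrier in electronic energy above the complex of the two partners at ωB97M-V/def2-TZVP//B3LYP-D3(BJ)/def2-SVP in the gas phase that comes to 22.6 kcal/mol. The same zero also carries a barrier in free energy (low modes after Grimme, 1 atm) above the complex of the two partners at ωB97M-V/def2-TZVP//B3LYP-D3(BJ)/def2-SVP in the gas phase that comes to 22.1 kcal/mol. The two zeros stand apart at the level of the geometries as well. Counted from the complex of the two partners the barrier in electronic energy at B3LYP-D3(BJ)/def2-SVP in the gas phase is 14.7 kcal/mol higher than counted from the separated molecules. Keep basis-set superposition in mind: with a double-zeta basis, partners that sit close use each other's basis functions, so the complex and the saddle point both come out a few kcal/mol too low relative to the separated molecules.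

What remains is where the step leads. The path has a reaction energy of -18.3 kcal/mol in electronic energy between the minima at the two ends of the path at ωB97M-V/def2-TZVP//B3LYP-D3(BJ)/def2-SVP in the gas phase. It also has a reaction energy of -15.5 kcal/mol in electronic energy between the minima at the two ends of the path at B3LYP-D3(BJ)/def2-SVP in the gas phase. The two sides show a reaction energy of -26.4 kcal/mol in electronic energy between the separate, relaxed molecules of the two sides at ωB97M-V/def2-TZVP//B3LYP-D3(BJ)/def2-SVP in the gas phase. The blind forecast of -21.0 kcal/mol for the reaction energy in electronic energy between the separate, relaxed molecules of the two sides at ωB97M-V/def2-TZVP//B3LYP-D3(BJ)/def2-SVP in the gas phase came out 5.4 kcal/mol too high.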